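What can "the barrier" mean for the step `C[Si](C)(C)C[CH2:6][C:8]Cl>>C[Si](C)(C)C/[CH:6]=[CH:8]\Cl`, and which numbers belong to its one saddle point?

The bond H6-C8 forms and the bond H6-C6 breaks, and C6-C8 rises to a double bond. In the drawn reactant, C6 carries the trimethylsilylmethyl group, a second hydrogen and H6, while C8 carries the chlorine and has C6 as its one other neighbour. The step drawn here, read from left to right, is a 1,2-shift of hydrogen in a singlet carbene.

Three things stay open. How high does the saddle point stand over the reactant? How far does that height move from one kind of energy to the next? From which starting point is it counted?

What follows is electronic energy at ωB97M-V/def2-TZVP on geometries from B3LYP-D3(BJ)/def2-SVP in the gas phase wherever nothing else is named, with each barrier counted from the reactant at its lowest located minimum. For the bare electronic energy, the calculation gives a 4.2 kcal/mol barrier in electronic energy above the reactant at its lowest located minimum at ωB97M-V/def2-TZVP//B3LYP-D3(BJ)/def2-SVP in the gas phase.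

The first correction is the vibrational zero-point term, and going from electronic energy to electronic energy with zero-point energy at B3LYP-D3(BJ)/def2-SVP in the gas phase lowers the barrier, counted from the reactant at its lowest located minimum, by 1.6 kcal/mol. The step then has a 2.6 kcal/mol barrier in electronic energy with zero-point energy above the reactant at its lowest located minimum at ωB97M-V/def2-TZVP//B3LYP-D3(BJ)/def2-SVP in the gas phase.

Enthalpy comes next, and going from electronic energy to enthalpy at B3LYP-D3(BJ)/def2-SVP in the gas phase lowers the barrier, counted from the reactant at its lowest located minimum, by 1.8 kcal/mol. As a barrier, this kind of energy stands at a 2.4 kcal/mol barrier in enthalpy above the reactant at its lowest located minimum at ωB97M-V/def2-TZVP//B3LYP-D3(BJ)/def2-SVP in the gas phase.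

Free energy is the next kind, and going from electronic energy to free energy (harmonic, 1 atm) at B3LYP-D3(BJ)/def2-SVP in the gas phase lowers the barrier, counted from the reactant at its lowest located minimum, by 1.6 kcal/mol. The step there has a 2.6 kcal/mol barrier in free energy (harmonic, 1 atm) above the reactant at its lowest located minimum at ωB97M-V/def2-TZVP//B3LYP-D3(BJ)/def2-SVP in the gas phase.

The treatment of low modes after Grimme gives each vibration an entropy between that of a harmonic oscillator and that of a free rotor, closer to the rotor the softer the vibration, while zero-point energy and enthalpy stay harmonic. With that treatment, going from electronic energy to free energy (low modes after Grimme, 1 atm) at B3LYP-D3(BJ)/def2-SVP in the gas phase lowers the barrier, counted from the reactant at its lowest located minimum, by 1.5 kcal/mol. The saddle point then lies at a 2.7 kcal/mol barrier in free energy (low modes after Grimme, 1 atm) above the reactant at its lowest located minimum at ωB97M-V/def2-TZVP//B3LYP-D3(BJ)/def2-SVP in the gas phase.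

The standard state is the last setting of this kind. The harmonic treatment yields a 2.6 kcal/mol barrier in free energy (harmonic, 1 M) above the reactant at its lowest located minimum at ωB97M-V/def2-TZVP//B3LYP-D3(BJ)/def2-SVP in the gas phase. The treatment after Grimme yields a 2.7 kcal/mol barrier in free energy (low modes after Grimme, 1 M) above the reactant at its lowest located minimum at ωB97M-V/def2-TZVP//B3LYP-D3(BJ)/def2-SVP in the gas phase.

Now the starting point. A single molecule reacts here, and both zeros in question belong to it. Every barrier up to here stands on the reactant at its lowest located minimum. The minimum at the reactant end of the path is a starting point of its own, and from it the count comes to a 4.2 kcal/mol barrier in electronic energy above the minimum at the reactant end of the path at ωB97M-V/def2-TZVP//B3LYP-D3(BJ)/def2-SVP in the gas phase.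

Where does the step lead? It leads to `C[Si](C)(C)C/C=C\Cl`. The step has a reaction energy of -61.7 kcal/mol in electronic energy between the minima at the two ends of the path at ωB97M-V/def2-TZVP//B3LYP-D3(BJ)/def2-SVP in the gas phase. The path also shows a reaction energy of -64.3 kcal/mol in electronic energy between the minima at the two ends of the path at B3LYP-D3(BJ)/def2-SVP in the gas phase.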